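`CC(C)/[N:4]=[CH:6]/[O:3][C:5](C)=O>>CC(C)[N:4]([C:5](C)=O)[CH:6]=[O:3]`

`C[C:5](=O)[O:3]/[CH:6]=[N:4]/c1ccc(Br)cc1>>C[C:5](=O)[N:4](c1ccc(Br)cc1)[CH:6]=[O:3]`

Read from left to right, both reactions drawn here are of one class: each is a Mumm rearrangement.

The single change between the two structures is the group on N4: the isopropyl member carries an isopropyl group there, and the 4-bromophenyl member carries a benzene ring with bromine at the position opposite its bond to nitrogen. The rest of the two drawings is identical. In each reactant, C6 carries one hydrogen, is double-bonded to N4 and single-bonded to O3, and O3 bears an acetyl group through its carbonyl carbon C5. In both reactions N4-C5 forms and O3-C5 breaks, so the acetyl group ends up on nitrogen. C6-O3 rises to a double bond, and C6-N4 drops to a single bond. The varied group stands directly on N4, an atom that gains a bond in the reaction, and its own bond to N4 is drawn alike on both sides. Both products are imides. In each, N4 is bonded to three carbons: the attached carbon of the varied group, the acetyl carbon C5, and the formyl carbon C6, which now carries O3 as its carbonyl oxygen.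

The barriers are given in electronic energy, in the gas phase; the zero of both barriers is the reactant at its lowest located minimum; which barrier is the lower is said only for gaps over 1.0 kcal/mol; the energies at both levels rest on the geometries optimised at B3LYP-D3(BJ)/def2-SVP.

At B3LYP/def2-SVP, the isopropyl member has a barrier of 25.6 kcal/mol and the 4-bromophenyl member one of 24.5 kcal/mol; between the two lies a gap of 1.1 kcal/mol, the 4-bromophenyl member being the lower.

At B3LYP-D3(BJ)/def2-SVP one finds a barrier of 23.5 kcal/mol for the isopropyl member and of 22.6 kcal/mol for the 4-bromophenyl member: the two lie 0.9 kcal/mol apart, too close to call.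

Between B3LYP/def2-SVP and B3LYP-D3(BJ)/def2-SVP the two barriers move by -2.1 kcal/mol (the isopropyl member) and -1.9 kcal/mol (the 4-bromophenyl member); the gap between the two, counted as the 4-bromophenyl member's barrier less the isopropyl member's, changes from -1.1 kcal/mol to -0.9 kcal/mol, by 0.2 kcal/mol.

Taking the counted pairs of the class together, 136 pairs of 109 reactions, 1.3 kcal/mol is the median size of a barrier's move and 0.6 kcal/mol that of a gap's; eight of ten gaps move by 1.4 kcal/mol or less; 92 of the pairs have a gap that is called at B3LYP/def2-SVP: at B3LYP-D3(BJ)/def2-SVP the order is kept in 67 of these, turned round in none and too close to call in 25; this pair is one of those counted.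

Should a further pair of this class come up, the estimate of the gap at B3LYP-D3(BJ)/def2-SVP is the gap at B3LYP/def2-SVP, to within 1.4 kcal/mol in eight cases of ten; a single barrier is another matter: its median move, 1.3 kcal/mol, is at least twice the gap's, 0.6 kcal/mol; what is counted is what the change of level does to a pair's gap, not the error of either level.

This pair's own move of the gap, 0.2 kcal/mol, lies within the 1.4 kcal/mol that covers eight cases of ten; the order of the two is called at B3LYP/def2-SVP and too close to call at B3LYP-D3(BJ)/def2-SVP.

How often such an estimate holds was counted on some computed cases of the class; for further cases it may hold less often.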